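The question: how high is the barrier of the step `CCC[C:8]([CH:2]=[CH2:1])=[CH2:7].FC(F)[CH:6]=[O:3]>>CCC[C:8]1=[CH:2][CH2:1][C@H:6](C(F)F)[O:3][CH2:7]1`, and from where is it counted?

C8 carries the propyl group and is bonded to C2 and to the methylene end C7, while C2 carries the other methylene end, C1. C6 is the carbonyl carbon, double-bonded to O3, and it carries the difluoromethyl group. As drawn, from left to right, this step is a hetero-Diels-Alder reaction of a diene with a heterodienophile. C1-C6 forms and C7-O3 forms, C1-C2, C8-C7 and C6-O3 each drop to a single bond, and C2-C8 rises to a double bond. The product is a six-membered ring.

From the structures one would expect the difluoromethyl group to make the carbonyl carbon more electrophilic and the aldehyde a better dienophile. The propyl group should act as a weak donor and reinforce that pairing. The forecaster reasoned that forming the carbon-oxygen bond would be reluctant and that the diene would have to adopt the s-cis shape, so some barrier should remain. For the reaction energy the forecaster reasoned that two pi bonds would be traded for two sigma bonds, so the step should release energy. It also thought that the strong carbonyl pi bond would make the release smaller than in an all-carbon case.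

The setting, unless another is named: electronic energy, ωB97M-V/def2-TZVP//B3LYP-D3(BJ)/def2-SVP, the gas phase, with a barrier measured from the separated molecules. The saddle point stands at a barrier of 18.5 kcal/mol above the separated molecules, in electronic energy at ωB97M-V/def2-TZVP//B3LYP-D3(BJ)/def2-SVP in the gas phase. Concerning that height, the blind forecast of 23.0 kcal/mol for the barrier in electronic energy above the separated molecules at ωB97M-V/def2-TZVP//B3LYP-D3(BJ)/def2-SVP in the gas phase proved 4.5 kcal/mol too high.

The molecules can also start from their complex, which leaves the saddle point with a barrier of 20.2 kcal/mol above the complex of the two partners, in electronic energy at ωB97M-V/def2-TZVP//B3LYP-D3(BJ)/def2-SVP in the gas phase. The gap between the two zeros can also be read at the level that gave the structures. Counted from the complex of the two partners the barrier in electronic energy at B3LYP-D3(BJ)/def2-SVP in the gas phase is 4.4 kcal/mol higher than counted from the separated molecules. One caution: in a basis of this size each partner borrows the other's basis functions once the two are close, which lowers the complex and the transition state by a few kcal/mol against the separated molecules (basis-set superposition).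

The next variable is the level of theory. Keeping the structures of the saddle point and of the minima on both sides as B3LYP-D3(BJ)/def2-SVP gave them, the barrier in electronic energy above the separated molecules in the gas phase is 11.2 kcal/mol at B3LYP-D3(BJ)/def2-SVP, 16.7 kcal/mol at M06-2X/6-311+G(d,p), 9.4 kcal/mol at PBE0-D3(BJ)/def2-SVP and 18.5 kcal/mol at ωB97M-V/def2-TZVP. Taking the first of these as the point of comparison, with B3LYP-D3(BJ)/def2-SVP as the reference, M06-2X/6-311+G(d,p)//B3LYP-D3(BJ)/def2-SVP gives a barrier, counted from the separated molecules, that is 5.5 kcal/mol higher, in electronic energy in the gas phase. The remaining comparison runs the same way: with B3LYP-D3(BJ)/def2-SVP as the reference, PBE0-D3(BJ)/def2-SVP//B3LYP-D3(BJ)/def2-SVP gives a barrier, counted from the separated molecules, that is 1.8 kcal/mol lower, in electronic energy in the gas phase.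

Continuum solvent comes last. Going from the gas phase to a conductor-like polarizable continuum model of acetonitrile at B3LYP-D3(BJ)/def2-SVP, in electronic energy, moves the barrier, counted from the separated molecules, by 0.5 kcal/mol: the two values count as about the same. The second model gives this account: going from the gas phase to the SMD (solvation model based on density) continuum model of acetonitrile at B3LYP-D3(BJ)/def2-SVP, in electronic energy, moves the barrier, counted from the separated molecules, by 0.9 kcal/mol: the two values count as about the same. A second solvent follows. Going from the gas phase to a conductor-like polarizable continuum model of toluene at B3LYP-D3(BJ)/def2-SVP, in electronic energy, moves the barrier, counted from the separated molecules, by 0.2 kcal/mol: the two values count as about the same. Its second model reads alike in form: going from the gas phase to the SMD (solvation model based on density) continuum model of toluene at B3LYP-D3(BJ)/def2-SVP, in electronic energy, moves the barrier, counted from the separated molecules, by 0.2 kcal/mol: the two values count as about the same.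

What remains is where the step leads. The step has a reaction energy of -35.3 kcal/mol between the separate, relaxed molecules of the two sides, in electronic energy at ωB97M-V/def2-TZVP//B3LYP-D3(BJ)/def2-SVP in the gas phase. The blind forecast of -22.0 kcal/mol for the reaction energy in electronic energy between the separate, relaxed molecules of the two sides at ωB97M-V/def2-TZVP//B3LYP-D3(BJ)/def2-SVP in the gas phase proved 13.3 kcal/mol too high. The path has a reaction energy of -28.5 kcal/mol between the minima at the two ends of the path, in electronic energy at ωB97M-V/def2-TZVP//B3LYP-D3(BJ)/def2-SVP in the gas phase. The same two minima show a reaction energy of -26.8 kcal/mol between the minima at the two ends of the path, in electronic energy at B3LYP-D3(BJ)/def2-SVP in the gas phase.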